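Let us draw the molecule and simply read it: `C[C@@:1]1(CC#N)[CH2:3][O:6][C:7]1=O`, or without the labels `C[C@@]1(CC#N)COC1=O`. The molecule holds one ring of four atoms. It is made up of C1, C3, O6 and C7. C1 is the quaternary carbon: it carries a methyl group and a cyanomethyl group, and inside the ring it is bonded to C3 and C7. C3 is a methylene, with two hydrogens and a bond to the ring oxygen O6. C7 is the carbonyl carbon, bonded to C1 and O6, and it carries the exocyclic oxygen. We have a lactone, then, and both substituents sit on C1.

What can happen to this ring? We see two ways of cutting it, each taking a pair of opposite ring bonds. One is the loss of carbon dioxide: `C[C@@:1]1(CC#N)[CH2:3][O:6][C:7]1=O>>C[C:1](CC#N)=[CH2:3].O=[C:7]=[O:6]`. Here C1-C7 and C3-O6 break. C1-C3 rises to a double bond, and O6-C7 rises to a double bond in the departing molecule. The products are the alkene `C=C(C)CC#N` and carbon dioxide, `O=C=O`. The other is the loss of a ketene: `C[C@@:1]1(CC#N)[CH2:3][O:6][C:7]1=O>>C[C:1](CC#N)=[C:7]=O.[CH2:3]=[O:6]`. Here C1-C3 and O6-C7 break. C1-C7 rises to a double bond, and C3-O6 rises to a double bond. The products are the ketene `CC(=C=O)CC#N` and formaldehyde, `C=O`. The two cuts use the same four ring bonds: the pair that breaks on one path is the pair that stays on the other.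

What would one expect from these structures alone? The forecaster reasoned that the fragments would decide the matter. The forecaster thought that carbon dioxide would be an exceptionally stable small molecule. The forecaster expected that its loss would run strongly downhill. It reasoned that a transition state on that path would be well stabilized. The forecaster judged that a ketene would be a high-energy cumulene. It argued that formaldehyde would be an unremarkable partner. The forecaster expected that the ketene cut would release far less energy. It reasoned that the transition state of that cut would inherit the cost. The forecaster assumed that opening the four-membered ring would count equally on both paths. It also thought that the methyl group on C1 would help the carbon dioxide route a little. The forecaster expected that the loss of carbon dioxide would have the clearly lower barrier. It also guessed a size for the margin between the two barriers.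

Our convention for everything that follows: energies are given in electronic energy at ωB97M-V/def2-TZVP//B3LYP-D3(BJ)/def2-SVP in the gas phase, unless something else is named, and a barrier is counted from the reactant at its lowest located minimum. The blind forecast that the loss of carbon dioxide path would have the lower barrier holds: the barrier in electronic energy above the reactant at its lowest located minimum at ωB97M-V/def2-TZVP//B3LYP-D3(BJ)/def2-SVP in the gas phase on the loss of a ketene path, 65.5 kcal/mol, is higher than that on the loss of carbon dioxide path, 44.5 kcal/mol. Now the size of the margin. The blind forecast of 15.0 kcal/mol for the gap by which the loss of carbon dioxide path would lie below the other, both barriers taken in electronic energy above the reactant at its lowest located minimum at ωB97M-V/def2-TZVP//B3LYP-D3(BJ)/def2-SVP in the gas phase, came out 6.0 kcal/mol too small.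

We put both paths on one diagram. On that diagram, the barrier in electronic energy above the reactant at its lowest located minimum at ωB97M-V/def2-TZVP//B3LYP-D3(BJ)/def2-SVP in the gas phase of the loss of carbon dioxide path lies 21.0 kcal/mol below that of the loss of a ketene path. For the pair on our board, the loss of carbon dioxide path is favoured over the loss of a ketene path, of the paths computed. Now we look at the separated products of each path. The reaction energy in electronic energy between the separate, relaxed molecules of the two sides at ωB97M-V/def2-TZVP//B3LYP-D3(BJ)/def2-SVP in the gas phase on the loss of carbon dioxide path, -11.7 kcal/mol, is lower than that on the loss of a ketene path, 40.9 kcal/mol.

What do the saddle points look like? Charges are IAO charges and bond orders are Wiberg bond orders in the IAO basis, at B3LYP-D3(BJ)/def2-SVP. We take the loss of carbon dioxide path to begin with. The optimised structure has C1-C7 at 1.83 Å and C3-O6 at 2.08 Å at the transition state of the loss of carbon dioxide path. At the transition state of the loss of carbon dioxide path, C1-C7 is less advanced than C3-O6, and the transition state of the loss of carbon dioxide path is central. Over on the loss of a ketene path, the calculation has C1-C3 at 2.28 Å and O6-C7 at 1.89 Å at the transition state of the loss of a ketene path. At the transition state of the loss of a ketene path, C1-C3 and O6-C7 are about equally far along, and the transition state of the loss of a ketene path is late.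

Now we walk round the ring with the charges at the two saddle points, atom by atom, beginning at the carbonyl carbon. The charge on C7 at the transition state of the loss of carbon dioxide path, 0.59 e, is more positive than that at the transition state of the loss of a ketene path, 0.45 e. Next to it, at the ring oxygen, the charge on O6 at the transition state of the loss of a ketene path, -0.42 e, is more positive than that at the transition state of the loss of carbon dioxide path, -0.48 e. At the quaternary carbon, the charge on C1 at the transition state of the loss of a ketene path, -0.12 e, is more negative than that at the transition state of the loss of carbon dioxide path, -0.07 e. The methylene end remains. The charge on C3 at the transition state of the loss of carbon dioxide path, -0.04 e, is more negative than that at the transition state of the loss of a ketene path, 0.11 e. Does the charge on C3 go along with the barrier here? In this pair the lower barrier in electronic energy above the reactant at its lowest located minimum at ωB97M-V/def2-TZVP//B3LYP-D3(BJ)/def2-SVP in the gas phase goes with the more negative charge on C3 at the transition state.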